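Two epoxides, `C1CC1[C@H:8]1[CH2:4][O:5]1` and `C[C@H:8]1[CH2:4][O:5]1`. The only difference is the group on C8: cyclopropyl in one, methyl in the other. C8 is itself a reacting atom. It carries H8 and is bonded to O5 and C4 within the three-membered ring of the epoxide. The step as drawn for the cyclopropyl member is `C1CC1[C@@H:8]1[O:5][CH2:4]1>>C1CC1[C-:8]=[O+:5][CH3:4]`. C8-H8 breaks, C4-H8 forms, C8-C4 breaks, and C8 ends up with two neighbours, the varied group and O5. So the change sits directly on the atom that gives up both a hydrogen and a ring bond.

What to expect from the structures alone? The forecaster reasoned that C8 becomes short of electrons as H8 leaves for C4. It reasoned that the barrier should depend on how much electron density the group on C8 could feed into the emerging empty orbital there. A methyl group was expected to give only weak help. The forecaster thought the bent bonds of the cyclopropyl ring would donate much more strongly. It therefore expected the cyclopropyl member to have the lower barrier. The gap should stay limited, the forecaster argued, since O5 was thought to supply the main support for C8 already.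

Convention for the energies: barriers are counted from the minimum at the reactant end of the path; unless something else is named they are given in electronic energy, in the gas phase, at ωB97M-V/def2-TZVP//B3LYP-D3(BJ)/def2-SVP. On the order of the two, the blind forecast that the cyclopropyl member would have the lower barrier holds: the barrier in electronic energy above the minimum at the reactant end of the path at ωB97M-V/def2-TZVP//B3LYP-D3(BJ)/def2-SVP in the gas phase for the methyl member, 76.6 kcal/mol, is higher than that for the cyclopropyl member, 73.3 kcal/mol. In the calculation, the barrier in electronic energy above the minimum at the reactant end of the path at ωB97M-V/def2-TZVP//B3LYP-D3(BJ)/def2-SVP in the gas phase of the cyclopropyl member lies 3.3 kcal/mol below that of the methyl member. As for the size, the blind forecast of 4.0 kcal/mol for the gap by which the cyclopropyl member would lie below the other, both barriers taken in electronic energy above the minimum at the reactant end of the path at ωB97M-V/def2-TZVP//B3LYP-D3(BJ)/def2-SVP in the gas phase, came out 0.7 kcal/mol too large, which counts as a hit.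

Now the saddle points, starting with the bond from C8 to the moving hydrogen. Note to self: the bond orders are of Wiberg's kind, in the IAO basis, at B3LYP-D3(BJ)/def2-SVP. For C8-H8, C8-H8 at the transition state of the methyl member, 1.44 Å, is longer than that bond at the transition state of the cyclopropyl member, 1.39 Å, and the share of its change in bond order that C8-H8 has made at the transition state of the cyclopropyl member, 57%, is smaller than that at the transition state of the methyl member, 64%. Next the receiving end, C4-H8: C4-H8 at the transition state of the methyl member, 1.24 Å, is shorter than that bond at the transition state of the cyclopropyl member, 1.28 Å, and the share of its change in bond order that C4-H8 has made at the transition state of the methyl member, 58%, is larger than that at the transition state of the cyclopropyl member, 51%. For the ring bond, the two members are about the same in the C8-C4 distance and the share of its change in bond order that C8-C4 has made, all at the transition state. On position along the path, the transition state is central in both members. Where does the step end? The reaction energy in electronic energy between the minima at the two ends of the path at ωB97M-V/def2-TZVP//B3LYP-D3(BJ)/def2-SVP in the gas phase for the methyl member, 44.6 kcal/mol, is higher than that for the cyclopropyl member, 38.5 kcal/mol.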